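`C[CH2:9][OH:7].FC(F)(F)[C:2](c1ccco1)=[O:6]>>C[CH:9]=[O:7].FC(F)(F)[C@H:2](c1ccco1)[OH:6]`

`C[CH2:9][OH:7].FC(F)(F)[C:2](C1OCCO1)=[O:6]>>C[CH:9]=[O:7].FC(F)(F)[C@H:2](C1OCCO1)[OH:6]`

One class holds both reactions shown: taken from left to right as drawn, either one is an uncatalysed transfer of two hydrogens from an alcohol to a carbonyl group.

Both reactions have ethanol on the left-hand side and acetaldehyde on the right-hand side, and the atoms whose bonds change carry the same labels in each. Ethanol holds H9 on C9 and H7 on O7; beside it stands a trifluoromethyl ketone with the carbonyl group C2-O6. In the 2-furyl member this ketone bears on C2 a furan ring, joined through the carbon next to the ring oxygen atom. In the 1,3-dioxolan-2-yl member it bears on C2 a saturated five-membered ring with two oxygen atoms, joined through the ring carbon that stands between them. The right-hand side of each reaction holds a secondary alcohol in place of the ketone. The bonds H9-C2 and H7-O6 are new, and H9-C9 and O7-H7 are gone. C9-O7 rises to a double bond, and C2-O6 drops to a single bond. The one group changed from one member to the other is the group on C2, an atom whose bonds change. On the left-hand side it sits on the carbonyl carbon, and on the right-hand side on the carbon that bears H9 and O6.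

Either member's reaction energy is a difference between the separate, relaxed molecules of the two sides: right-hand side less left-hand side; two reaction energies within 1.0 kcal/mol of each other are too close to call; otherwise the more negative one is named as the lower; the same structures, those optimised at B3LYP-D3(BJ)/def2-SVP, are used at both levels; only the level changes; the reaction energies stay electronic and in the gas phase.

The 2-furyl member has a reaction energy of -1.3 kcal/mol at B3LYP-D3(BJ)/def2-SVP, the 1,3-dioxolan-2-yl member one of -12.5 kcal/mol; the two differ by 11.2 kcal/mol, with the 1,3-dioxolan-2-yl member the lower.

The 2-furyl member's reaction energy at ωB97M-V/def2-TZVP amounts to -4.1 kcal/mol, the 1,3-dioxolan-2-yl member's to -12.3 kcal/mol; the 1,3-dioxolan-2-yl member's reaction energy is the lower of the two, by 8.2 kcal/mol.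

Run the 1,3-dioxolan-2-yl member's reaction forwards and the 2-furyl member's backwards, on paper: the energy of that exchange is the 1,3-dioxolan-2-yl member's reaction energy less the 2-furyl member's.

As the level changes, the 2-furyl member's reaction energy shifts by -2.8 kcal/mol, the 1,3-dioxolan-2-yl member's by +0.2 kcal/mol; the difference was -11.2 kcal/mol and becomes -8.2 kcal/mol: a change of 3.0 kcal/mol.

From 225 reactions of this class 249 pairs were formed and counted: the median shift of a reaction energy is 0.6 kcal/mol in size, the median change of a difference 0.5 kcal/mol; eight in ten differences change by 1.2 kcal/mol or less; for the 157 pairs that can be ranked at B3LYP-D3(BJ)/def2-SVP, the ranking at ωB97M-V/def2-TZVP is the same in 139, reversed in none and too close to call in 18; this pair was itself counted.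

In the case of one more pair from this class, the difference at B3LYP-D3(BJ)/def2-SVP is kept as the estimate at ωB97M-V/def2-TZVP, with 1.2 kcal/mol either way covering eight cases out of ten; in 139 of the 157 ranked pairs the lower member stays the same; one reaction energy alone shifts by 0.6 kcal/mol in the median, more than the 0.5 kcal/mol of a difference but short of double; what is measured is the change of level, not the error of either level.

This pair: a change of 3.0 kcal/mol in the difference, outside the 1.2 kcal/mol that covers eight pairs in ten; and the 1,3-dioxolan-2-yl member keeps the lower reaction energy from B3LYP-D3(BJ)/def2-SVP to ωB97M-V/def2-TZVP.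

How often such an estimate holds was counted on some computed cases of the class; for further cases it may hold less often.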